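In the reaction as drawn, `COC(=O)[C:6](/[CH:3]=[CH:4]/c1ccccn1)=[N+:2]=[N-:9]>>COC(=O)[C:6]1=[CH:3][C@@H:4](c2ccccn2)[N:9]=[N:2]1`, the diazo carbon C6 carries a methyl ester group and the alkene carbon C3, and the other alkene carbon, C4, carries a pyridine ring, bonded through the carbon beside the ring nitrogen. The step drawn here, read from left to right, is a 1,5-electrocyclisation of a vinyldiazo compound to a 3H-pyrazole. In the reactant, a double bond joins C6 to N2 and another joins N2 to the terminal nitrogen N9, with a formal positive charge on N2 and a formal negative charge on N9. C3 and C4 each bear one hydrogen and are joined by a double bond, across which C6 and the pyridine ring are drawn trans. The five atoms C4, C3, C6, N2 and N9 form an open chain with C4 and N9 as its ends. C4-N9 forms, so the chain closes to a five-membered ring. C4-C3 drops to a single bond. C3-C6 rises to a double bond, which places the ester group on an alkene carbon of the ring. The carbon-nitrogen link at C6 is single in the product, and neither nitrogen there bears a formal charge. C4 is a saturated ring carbon in the product, with hydrogen, C3, N9 and the pyridine ring as its four partners, and the drawing gives this stereocentre one defined configuration. The level is B3LYP-D3(BJ)/def2-SVP throughout, and the kind of energy is electronic; the structures are the gas-phase ones throughout, and a solvent model is laid on them in single-point calculations; each barrier stands above the reactant at its lowest located minimum. From a conductor-like polarizable continuum model of acetonitrile to the SMD (solvation model based on density) continuum model of acetonitrile this step's barrier goes from 28.2 kcal/mol to 27.6 kcal/mol: a change of -0.6 kcal/mol. Looking at all 97 counted steps of this class, the shifts centre on a median of -0.6 kcal/mol, with eight of ten inside -0.7 kcal/mol to -0.3 kcal/mol; this step belongs to those counted and lies within that span. Where a further step of this class comes in, the barrier in the conductor-like model of acetonitrile less 0.6 kcal/mol serves as the estimate of the one in the SMD model of acetonitrile, plus or minus 0.3 kcal/mol, the span's greatest distance from the median; the margin tells how well the one model's barrier can stand in for the other's, nothing on either model's accuracy. For the step at hand, 28.2 kcal/mol less 0.6 kcal/mol gives 27.6 kcal/mol, the very value computed in the SMD model of acetonitrile, to the tenth; without the 0.6 kcal/mol of the rule the gap is 0.6 kcal/mol.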